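What sits on the atoms that have to react? In the step `COC[C@@H:4]1[CH:7]=[C:9](C)[O:1]1>>COC/[CH:4]=[CH:7]/[C:9](C)=[O:1]`, the ring of O1, C4, C7 and C9 has four members as drawn. C4 carries a methoxymethyl group and one hydrogen, C7 carries one hydrogen, and C9 carries a methyl group. C4 is drawn as a stereocentre in the reactant. In the product it is a doubly bonded carbon that still carries the methoxymethyl group, and the new double bond is drawn trans. C9 keeps its methyl group and is now a carbonyl carbon.

Which bonds must change? The drawn structures answer that much: O1-C4 breaks, C9-C7 drops to a single bond, C7-C4 rises to a double bond and O1-C9 rises to a double bond.

As drawn, from left to right, this step is a four-electron ring opening of a 2H-oxete.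

The drawings say nothing about energy, so a sceptic has to ask what any number here stands on. The saddle point and the minima on both sides were optimised at B3LYP-D3(BJ)/def2-SVP, and every other level here is a single point on those geometries. How high is the barrier at each level? How far apart do the levels put it? And what does each level give for the whole step? What follows is electronic energy at B3LYP-D3(BJ)/def2-SVP in the gas phase wherever nothing else is named, with each barrier counted from the reactant at its lowest located minimum.

What does a change of basis set alone do to this barrier? In electronic energy in the gas phase, the change from B3LYP-D3(BJ)/def2-SVP to B3LYP-D3(BJ)/def2-TZVP//B3LYP-D3(BJ)/def2-SVP lowers the barrier, counted from the reactant at its lowest located minimum, by 2.3 kcal/mol. And what does a change of functional do on the original basis set? In electronic energy in the gas phase, the change from B3LYP-D3(BJ)/def2-SVP to ωB97X-D/def2-SVP//B3LYP-D3(BJ)/def2-SVP raises the barrier, counted from the reactant at its lowest located minimum, by 4.3 kcal/mol.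

A shift alone leaves the height itself open, so the height has to be asked for next. For this saddle point, on the geometries optimised at B3LYP-D3(BJ)/def2-SVP, the saddle point's and those of the minima on both sides, the barrier in electronic energy above the reactant at its lowest located minimum in the gas phase comes to 22.3 kcal/mol at B3LYP-D3(BJ)/def2-SVP, 19.9 kcal/mol at B3LYP-D3(BJ)/def2-TZVP and 26.5 kcal/mol at ωB97X-D/def2-SVP.

What remains is the energy between the two sides of the step, taken in the same sequence of levels. The calculation starts from a reaction energy in electronic energy between the separate, relaxed molecules of the two sides at B3LYP-D3(BJ)/def2-SVP in the gas phase that comes to -28.1 kcal/mol. Next comes a reaction energy in electronic energy between the separate, relaxed molecules of the two sides at B3LYP-D3(BJ)/def2-TZVP//B3LYP-D3(BJ)/def2-SVP in the gas phase that comes to -29.8 kcal/mol. The third level brings a reaction energy in electronic energy between the separate, relaxed molecules of the two sides at ωB97X-D/def2-SVP//B3LYP-D3(BJ)/def2-SVP in the gas phase that comes to -24.8 kcal/mol.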